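Look at the two molecules before you think of any energy. The diene is `Brc1ccco1`, a ring of five atoms with one oxygen; with labels it reads `Br[c:6]1o[cH:1][cH:2][cH:5]1`. The bromine sits on C6, which is bonded to the ring oxygen. C1 is bonded to that oxygen too and carries a hydrogen. C2 and C5 lie between them. The partner is `C=C(C)C=O`, with labels `C[C:3](C=O)=[CH2:8]`. Here C3 carries a methyl group and the aldehyde group, while C8 is a plain methylene end.

Which bonds must change? Read the product, `C[C@:3]1(C=O)[C@@H:1]2O[C@@:6](Br)([CH:5]=[CH:2]2)[CH2:8]1`. C6-C8 forms and C1-C3 forms. C6-C5 drops to a single bond, C2-C1 drops to a single bond, and C8-C3 drops to a single bond. C5-C2 rises to a double bond. At the saddle point the reacting atoms make a ring of six atoms, and the saddle's shape is endo, with the aldehyde's carbonyl group s-cis to the reacting C8-C3 double bond.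

Where do the geometries come from? The saddle point and the minima on both sides were optimised at B3LYP-D3(BJ)/def2-SVP in the gas phase; every other level is a single point on those geometries. Now you need a convention for the energies: what follows is electronic energy at B3LYP-D3(BJ)/def2-SVP in the gas phase wherever nothing else is named, with each barrier counted from the separated molecules.

How high is the barrier, and how does the number differ once you name another level? Take the shifts one by one, beginning with the same basis set. For this saddle point, set against B3LYP-D3(BJ)/def2-SVP, B3LYP/def2-SVP//B3LYP-D3(BJ)/def2-SVP raises the barrier, counted from the separated molecules, by 9.8 kcal/mol, both in electronic energy in the gas phase. Next keep the geometry's own method and exchange the basis set: set against B3LYP-D3(BJ)/def2-SVP, B3LYP-D3(BJ)/def2-TZVP//B3LYP-D3(BJ)/def2-SVP raises the barrier, counted from the separated molecules, by 3.9 kcal/mol, both in electronic energy in the gas phase. What of the remaining level? There, set against B3LYP-D3(BJ)/def2-SVP, ωB97X-D/def2-TZVP//B3LYP-D3(BJ)/def2-SVP raises the barrier, counted from the separated molecules, by 7.2 kcal/mol, both in electronic energy in the gas phase.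

Now you can set the barriers themselves side by side, in the same order of levels. In the calculation, on the geometries optimised at B3LYP-D3(BJ)/def2-SVP, the saddle point's and those of the minima on both sides, the barrier in electronic energy above the separated molecules in the gas phase comes to 15.7 kcal/mol at B3LYP-D3(BJ)/def2-SVP, 25.6 kcal/mol at B3LYP/def2-SVP, 19.7 kcal/mol at B3LYP-D3(BJ)/def2-TZVP and 22.9 kcal/mol at ωB97X-D/def2-TZVP.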